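You have the reaction as drawn in front of you, so start with the groups at its reacting atoms: `C1C[C:7](=[CH2:5])[C:9](=[CH2:8])C1.C[C:6](c1ncco1)=[S:3]>>C[C@:6]1(c2ncco2)[CH2:5][C:7]2=[C:9](CCC2)[CH2:8][S:3]1`. As drawn, from left to right, this step is a hetero-Diels-Alder reaction of a diene with a thiocarbonyl compound. What sits at C6? A methyl group and an oxazole ring, attached through the ring carbon between nitrogen and oxygen, and C6 carries S3 by a double bond. What do you find in the other molecule? It is a ring of five carbons in which the neighbours C7 and C9 each carry an exocyclic methylene group, C5 on C7 and C8 on C9, and these two methylene ends bear hydrogens alone. Which bonds are new on the right-hand side? Two bonds form: C5-C6 joins one methylene end to the thiocarbonyl carbon, and C8-S3 joins the other methylene end to the sulfur. Which bonds are gone? Look for the double bonds of the left-hand side at the reacting atoms: C5-C7, C9-C8 and C6-S3 are double there, and each drops to a single bond. C7-C9, drawn single on the left, rises to a double bond. And what stands on the right? You see one molecule, with a six-membered ring of five carbons and one sulfur fused to the ring of five carbons along the new double bond. C6 is drawn there as a stereocentre of one configuration. Throughout this class two molecules become one; the level is B3LYP-D3(BJ)/def2-SVP in the gas phase, for geometries and harmonic frequencies too; both reaction energies are differences between the separate, relaxed molecules of the two sides, product side less reactant side. A correction of +3.9 kcal/mol leads from this step's reaction energy of -40.2 kcal/mol in electronic energy to -36.3 kcal/mol with zero-point energy. The correction is a change in zero-point energy, the energy that every vibration keeps even at absolute zero: two molecules end as one, so free motion has turned into further vibrations, and the product side holds more zero-point energy. Leaving the class aside and counting all 30,156 computed steps in which two molecules become one, none larger than 28 non-hydrogen atoms, the middle one of the corrections is +4.5 kcal/mol; four in five stay between +3.4 kcal/mol and +5.6 kcal/mol; for a similar step of a class not counted here the rule by the count of molecules says: add 4.5 kcal/mol to its electronic reaction energy; margin 1.1 kcal/mol. That margin comes from the classes counted, most of them cycloadditions, and holds less often outside them. For the 160 steps counted in this class alone the correction has a median of +3.9 kcal/mol and spans +3.1 kcal/mol to +4.7 kcal/mol in four cases of five; the step told here stands inside that range. With the class known, add 3.9 kcal/mol to a further step's electronic reaction energy to get the one with zero-point energy, with a margin of 0.8 kcal/mol, that range's farthest reach from its median, which covers at least four in five of the counted steps; such a margin covers the correction alone and says nothing of how accurate either reaction energy is. Here the rule by the count of molecules yields -35.7 kcal/mol and the calculation -36.3 kcal/mol: a gap of 0.6 kcal/mol, inside that rule's margin of 1.1 kcal/mol. The class's rule on this step: -40.2 kcal/mol plus 3.9 kcal/mol gives -36.3 kcal/mol, which is the computed value to the tenth; the nearer estimate is the class's.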